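What happens in this step, and how much does its barrier depend on the kind of calculation behind it?

Read the groups off the drawing, `C/[N:1]=[CH:7]/[C:4](Cl)=[CH:2]\[O:9][C:8](C)=O>>C[N:1](/[CH:7]=[C:4](/Cl)[CH:2]=[O:9])[C:8](C)=O`: a methyl group sits on N1, and an acetyl group sits on O9 through its carbonyl carbon C8. As drawn, from left to right, this step is a 1,5-shift of an acyl group from oxygen to nitrogen. The reactant is an open chain of five atoms from N1 to O9, an imine at one end and an enol ester at the other. N1 is doubly bonded to C7, which bears one hydrogen and is joined by a single bond to C4. C4 bears a chlorine atom and is doubly bonded to C2, which bears one hydrogen and O9. In the step, N1-C8 forms and O9-C8 breaks. In the same step, N1-C7 drops to a single bond, C7-C4 rises to a double bond, C4-C2 drops to a single bond and C2-O9 rises to a double bond. The product has an amide at N1, now bonded to the methyl group, C7 and C8, and an aldehyde at C2, with O9 as its carbonyl oxygen.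

Geometries from B3LYP-D3(BJ)/def2-SVP; on them electronic energies in the gas phase, barriers from the reactant at its lowest located minimum. Between B3LYP/def2-SVP and B3LYP-D3(BJ)/def2-SVP this step's barrier moves by -3.1 kcal/mol: from 15.5 kcal/mol to 12.4 kcal/mol. Over 146 steps of the class, computed alike, that change has a median of -3.3 kcal/mol; its middle eight tenths run from -4.8 kcal/mol to -0.8 kcal/mol: this step lies inside that span. Take the barrier at B3LYP/def2-SVP of a next step computed alike and add the median of its class; the barrier at B3LYP-D3(BJ)/def2-SVP should lie within 2.5 kcal/mol of that: of the steps counted, eight of ten or more bear that out. With nothing added this step's barriers at B3LYP/def2-SVP and at B3LYP-D3(BJ)/def2-SVP lie 3.1 kcal/mol apart; adding the median gives 12.2 kcal/mol and leaves 0.2 kcal/mol: within the allowance. This step is one of the 146 steps counted.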